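`C[C:1]#[N+:7][CH2-:5].COC[C:3]#[N:8]>>COC[C:3]1=[N:8][CH2:5][N:7]=[C:1]1C`

`C[C:1]#[N+:7][CH2-:5].CCC[C:3]#[N:8]>>CCC[C:3]1=[N:8][CH2:5][N:7]=[C:1]1C`

Taken from left to right as drawn, the one reaction is a 1,3-dipolar cycloaddition of a nitrile ylide to a cyano group and so is the other.

The methoxymethyl member and the propyl member differ at one position: the group on C3 is methoxymethyl in the one and propyl in the other. The left-hand side of each reaction holds two separate molecules: the nitrile ylide, in which N7 links C1 to the methylene carbon C5, and a nitrile whose cyano group is C3 triply bonded to N8. The right-hand side holds one molecule, with a five-membered ring of C1, C3, N8, C5 and N7. Two bonds form, C1-C3 and C5-N8, and no pair of atoms bonded on the left-hand side is parted on the right-hand side. C3-N8 is a double bond on the right-hand side, and C1 and N7 are doubly bonded there. The changed group is attached directly to C3, an atom whose bonds change: a cyano carbon on the left-hand side, a ring carbon on the right-hand side.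

The reaction energies compared are electronic ones, from the single level B3LYP-D3(BJ)/def2-SVP; one definition serves both members: right-hand side less left-hand side, taken between the separate, relaxed molecules of the two sides; the same structures, those optimised in the gas phase, are used in both media; reaction energies are ranked with their signs, the more negative being the lower, and not ranked at 1.0 kcal/mol or less apart.

The reaction energies in the gas phase are -64.9 kcal/mol (the methoxymethyl member) and -61.5 kcal/mol (the propyl member): a difference of 3.4 kcal/mol, and the methoxymethyl member lies lower.

In a conductor-like polarizable continuum model of toluene the reaction energy of the methoxymethyl member is -63.7 kcal/mol and that of the propyl member -60.1 kcal/mol, so that the methoxymethyl member lies 3.6 kcal/mol lower.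

Subtracting the methoxymethyl member's reaction energy from the propyl member's gives the energy of a formal exchange: the propyl member's reaction forwards, the methoxymethyl member's backwards.

The shifts from the gas phase to the conductor-like model of toluene are +1.2 kcal/mol (the methoxymethyl member) and +1.4 kcal/mol (the propyl member): the difference goes from +3.4 kcal/mol to +3.6 kcal/mol, a change of 0.2 kcal/mol.

In this class, where 38 pairs of 30 reactions are counted, a pair's difference changes by a median of 0.2 kcal/mol, against 1.2 kcal/mol for a reaction energy alone, both as sizes; in eight pairs out of ten the change is 1.0 kcal/mol or less; of 27 pairs with a lower member in the gas phase, that member is still the lower in the conductor-like model of toluene in 24, the other one in none, and the call is too close in 3; this pair is part of that count.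

For a pair of the class that was not counted, no correction is applied: the difference in the gas phase is taken over in the conductor-like model of toluene, and eight times out of ten that misses by 1.0 kcal/mol or less; the lower member stays the lower in 24 of 27 pairs that can be ranked; single reaction energies are shifted at least twice as much, 1.2 kcal/mol against 0.2 kcal/mol in the median; agreement between the two settings is counted; the accuracy of the continuum model is a separate matter.

Carried over unchanged, this pair's difference would be off by 0.2 kcal/mol, within the 1.0 kcal/mol allowed; the ranking is the same both times: the methoxymethyl member lies lower in the gas phase and in the conductor-like model of toluene.

How often such an estimate holds was counted on some computed cases of the class; for further cases it may hold less often.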